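Note to self, groups at the reacting atoms in `C=C[N:2]=[N+:9]=[N-:6].C[C:8]#[C:4]c1ccccn1>>C=C[n:2]1[n:9][n:6][c:4](-c2ccccn2)[c:8]1C`: a vinyl group on N2, a methyl group on C8, and on C4 a pyridine ring, joined through the ring carbon next to the pyridine nitrogen. The step drawn here, read from left to right, is a 1,3-dipolar cycloaddition of an azide to an alkyne. The azide `C=C[N:2]=[N+:9]=[N-:6]` is a chain of three nitrogens, N2, N9 and N6, drawn with double bonds N2-N9 and N9-N6, a formal positive charge on N9 and a formal negative charge on N6. The alkyne `C[C:8]#[C:4]c1ccccn1` is internal: C8 and C4 share a triple bond, and neither carries a hydrogen. Two bonds form: N2-C8 joins the methyl-bearing alkyne carbon to the azide nitrogen that holds the vinyl group, and N6-C4 joins the pyridine-bearing alkyne carbon to the terminal nitrogen. The product `C=C[n:2]1[n:9][n:6][c:4](-c2ccccn2)[c:8]1C` holds a five-membered ring of three nitrogens and two carbons, and it carries no formal charges. C8-C4, triple in the alkyne, is a ring bond there. The barriers told here are electronic energies, all at B3LYP-D3(BJ)/def2-SVP; a solvent model enters by single points alone, on the geometries optimised in the gas phase; every barrier is taken from the separated molecules. This step has a barrier of 15.1 kcal/mol in the gas phase and one of 17.4 kcal/mol in a conductor-like polarizable continuum model of acetonitrile, a shift of +2.3 kcal/mol with the change of medium. Across the 486 steps counted in this class, the median shift of the barrier is +2.0 kcal/mol; eight of ten lie between +1.0 kcal/mol and +3.1 kcal/mol; this step, itself counted, lies within that span. For a further step that belongs to this class, the class's rule gives that step's barrier in the conductor-like model of acetonitrile as the one in the gas phase plus 2.0 kcal/mol; the margin on that is 1.1 kcal/mol (so far does the span reach from its median); what the margin covers is the shift's spread among the counted steps, not a model's error; the margin of this class is larger than half of its median shift (1.1 kcal/mol against 2.0 kcal/mol): in eight of ten counted steps the barrier shifts the same way, by +1.0 kcal/mol at one end and +3.1 kcal/mol at the other. Worked through for this step, 15.1 kcal/mol plus 2.0 kcal/mol equals 17.1 kcal/mol; the barrier computed in the conductor-like model of acetonitrile is 17.4 kcal/mol, a distance of 0.3 kcal/mol, inside the margin; with nothing added the gap would be 2.3 kcal/mol.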